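In `C/[CH:2]=[CH:3]\N.C=[CH:7][NH:4]O>>C=[CH:7][C@@H:2](C)[C@@H:3](N)[NH:4]O`, a methyl group sits on C2 and an amino group on C3, the two carbons of a double bond, while N4 carries a hydroxy group and is bonded to C7, the inner carbon of a vinyl group. The bonds that change in this step: a carbon-carbon bond forms, a carbon-nitrogen bond forms, a carbon-nitrogen bond breaks and a carbon-carbon double bond becomes a single bond; the members of its class, steps that start from two molecules, drawn from a public data set and recomputed here, share this pattern. For the class it counts which bonds change and which of them share an atom, nothing else in the molecules; no member has more than 10 non-hydrogen atoms. The alkene `C/[CH:2]=[CH:3]\N` has one hydrogen on each of C2 and C3, and its methyl and amino groups stand cis across the double bond. The other reactant, `C=[CH:7][NH:4]O`, is a hydroxylamine with the vinyl group on nitrogen: N4 bears one hydrogen besides the hydroxy group and C7, and C7 bears one hydrogen and the terminal methylene group. The N4-C7 bond breaks, and the new C2-C7 bond puts the vinyl group on C2. A new C3-N4 bond joins the nitrogen to C3, and the C3-C2 double bond drops to a single bond. At the saddle point the reacting atoms C2, C3, N4 and C7 form a ring of four atoms. The two molecules give the open-chain product `C=[CH:7][C@@H:2](C)[C@@H:3](N)[NH:4]O`, in which C2 bears the vinyl group, the methyl group and one hydrogen, and C3 bears the amino group, the hydroxyamino group through N4, and one hydrogen; both carbons are stereocentres as drawn. Electronic energies in the gas phase, barriers from the separated molecules; both levels on geometries from B3LYP-D3(BJ)/def2-SVP. +2.3 kcal/mol: by so much this step's barrier moves from B3LYP-D3(BJ)/def2-SVP, 47.7 kcal/mol, to ωB97M-V/def2-TZVP, 50.0 kcal/mol. For that change the class's median is +3.7 kcal/mol over 217 steps computed alike; eight of ten lie between +2.1 kcal/mol and +5.5 kcal/mol; this step lies inside that span. The barrier at B3LYP-D3(BJ)/def2-SVP with the class's median added came within 1.8 kcal/mol of the barrier at ωB97M-V/def2-TZVP in eight of ten or more of these steps: allow for as much on a next step of the class. Taken as it is, this step's barrier at B3LYP-D3(BJ)/def2-SVP misses the one at ωB97M-V/def2-TZVP by 2.3 kcal/mol; with the median added the sum reads 51.4 kcal/mol and misses by 1.4 kcal/mol: within the allowance. The 217 steps counted include this step.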